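The question is which bonds of this step change between its two sides, how the step stands within its class, and what margin that leaves for a further step of the class.

The left-hand molecule is `COC(OC)[C:6](=[CH2:3])[CH2:2][N+:1](C)(C)[O-:9]`. Its nitrogen N1 bears two methyl groups, the oxygen O9 and the methylene carbon C2, and carries a formal positive charge, while O9 carries a formal negative charge and has N1 as its one partner. C2 is joined to C6, which holds a double bond to the methylene end C3 and bears a dimethoxymethyl group. The right-hand molecule is `COC(OC)[C:6]([CH2:3][O:9][N:1](C)C)=[CH2:2]`.

The step drawn here, read from left to right, is a [2,3]-Meisenheimer rearrangement of an allylic amine oxide.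

Between the two sides, the C3-O9 bond forms, a new link from the methylene end of the left-hand molecule to the oxide oxygen. The C2-N1 bond breaks, and C2 is left with no nitrogen on it. C6-C2 rises to a double bond, and C3-C6 drops to a single bond. In the right-hand molecule O9 is bonded to C3 and to N1, N1 bears its two methyl groups and no formal charge, and C2 is the methylene end of the double bond.

Both levels are run on one set of geometries, from B3LYP-D3(BJ)/def2-SVP; electronic energies in the gas phase are used throughout; each reaction energy is taken between the reactant and the product, each at its lowest located minimum.

At B3LYP-D3(BJ)/def2-SVP this step's reaction energy is -12.7 kcal/mol; at B3LYP-D3(BJ)/def2-TZVP it is -9.4 kcal/mol, a shift of +3.3 kcal/mol.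

For this class (33 counted steps), shifts run from +2.6 kcal/mol to +4.3 kcal/mol in eight cases of ten, with a median of +3.7 kcal/mol; this step, one of those counted, lies inside that span.

As to a further step of the class, the class's rule gives that step's reaction energy at B3LYP-D3(BJ)/def2-TZVP as the one at B3LYP-D3(BJ)/def2-SVP plus 3.7 kcal/mol, usually to within 1.1 kcal/mol, that span's farthest reach from its median; it is the shift's spread that the margin measures: how near either level comes to the true value is another matter.

This step by the rule: -12.7 kcal/mol plus 3.7 kcal/mol comes to -9.0 kcal/mol, where B3LYP-D3(BJ)/def2-TZVP gives -9.4 kcal/mol, 0.4 kcal/mol away, inside the margin.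

How often such an estimate holds was counted on some computed cases of the class; for further cases it may hold less often.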